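Notes on the bonds to make and break in `[N-:2]=[N+:5]=[O:7].O=C1C=CC(=O)N1C[CH:4]=[CH2:8]>>O=C1C=CC(=O)N1C[C@@H:4]1[N:2]=[N:5][O:7][CH2:8]1`. As drawn, from left to right, this step is a 1,3-dipolar cycloaddition of nitrous oxide to an alkene. Two bonds form: O7-C8 and N2-C4. O7 joins the terminal alkene carbon C8, and N2 joins the inner alkene carbon C4. No drawn bond breaks outright, but C8-C4 drops to a single bond and O7-N5 drops to a single bond. Nitrous oxide is an open chain of three atoms as drawn: N2 at one end with a formal negative charge, N5 in the middle with a formal positive charge, and O7 at the other end. The other molecule is a maleimide with an allyl group on its ring nitrogen. C8 is the methylene end of that allyl group and carries two hydrogens. C4 carries one hydrogen and the methylene that leads to the imide nitrogen. The product has a new, neutral five-membered ring of C4, N2, N5, O7 and C8; C4 is now a stereocentre bearing N2, and C8 now bears O7. Geometries from B3LYP-D3(BJ)/def2-SVP; on them electronic energies in the gas phase, barriers from the separated molecules. This step's barrier is 31.7 kcal/mol at M06-2X/def2-TZVP and 28.9 kcal/mol at ωB97M-V/def2-TZVP: it moves by -2.8 kcal/mol. The 79 steps of its class computed alike show -3.1 kcal/mol in the median for that change, eight of ten between -3.5 kcal/mol and -2.7 kcal/mol: this step lies inside that span. A next step of this class computed alike: its barrier at M06-2X/def2-TZVP plus the class's median, give or take 0.4 kcal/mol, is what to expect at ωB97M-V/def2-TZVP: it held in eight of ten or more of these steps. This step's own barriers, 31.7 kcal/mol at M06-2X/def2-TZVP and 28.9 kcal/mol at ωB97M-V/def2-TZVP, differ by 2.8 kcal/mol; the class's median added gives a sum of 28.6 kcal/mol, 0.3 kcal/mol away: within the allowance. This step is one of the 79 steps counted.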